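I have two bonds to make in `C/[N+:2]([O-:9])=[CH:3]/c1cccc(Cl)c1.c1coc([C:6]#[CH:8])n1>>C[N:2]1[O:9][C:6](c2ncco2)=[CH:8][C@@H:3]1c1cccc(Cl)c1`: C3-C8 and O9-C6. C3-N2 drops to a single bond. The triple bond C8-C6 is drawn as a double bond in the product. Reading the product, I find N2, O9, C6, C8 and C3 joined in a ring of five atoms. C3 keeps the chlorophenyl group, C6 carries the ring with oxygen and nitrogen in it, and the methyl group stays on N2.

As drawn, from left to right, this step is a 1,3-dipolar cycloaddition of a nitrone to an alkyne.

Now the structures behind the energies. The saddle point and the minima on both sides were optimised at B3LYP-D3(BJ)/def2-SVP in the gas phase. That gives me one set of geometries, and every other level is a single point on them. So I have two questions. How high is the barrier over the separated molecules? How far does that number differ from one level to another? I will take the differences, then the values. Unless something else is named, barriers are counted from the separated molecules and given in electronic energy, in the gas phase, at B3LYP-D3(BJ)/def2-SVP.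

I order the remaining levels by their names, one functional after another, one basis set after another. For a start, with B3LYP-D3(BJ)/def2-SVP as the reference, B3LYP/6-31G(d)//B3LYP-D3(BJ)/def2-SVP gives a barrier, counted from the separated molecules, that is 7.0 kcal/mol higher, in electronic energy in the gas phase. Next on my list, with B3LYP-D3(BJ)/def2-SVP as the reference, B3LYP-D3(BJ)/def2-TZVP//B3LYP-D3(BJ)/def2-SVP gives a barrier, counted from the separated molecules, that is 4.6 kcal/mol higher, in electronic energy in the gas phase. Two levels remain, and they share one functional. Of these, with B3LYP-D3(BJ)/def2-SVP as the reference, M06-2X/6-311+G(d,p)//B3LYP-D3(BJ)/def2-SVP gives a barrier, counted from the separated molecules, that is 4.3 kcal/mol higher, in electronic energy in the gas phase. To finish the list, with B3LYP-D3(BJ)/def2-SVP as the reference, M06-2X/def2-TZVP//B3LYP-D3(BJ)/def2-SVP gives a barrier, counted from the separated molecules, that is 6.4 kcal/mol higher, in electronic energy in the gas phase.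

Now I write down the barriers themselves, in that same order, headed by the level of the geometry. One set of structures, the saddle point and the minima on both sides as optimised at B3LYP-D3(BJ)/def2-SVP, gives a barrier in electronic energy above the separated molecules in the gas phase of 9.6 kcal/mol at B3LYP-D3(BJ)/def2-SVP, 16.6 kcal/mol at B3LYP/6-31G(d), 14.2 kcal/mol at B3LYP-D3(BJ)/def2-TZVP, 13.9 kcal/mol at M06-2X/6-311+G(d,p) and 16.0 kcal/mol at M06-2X/def2-TZVP.

That leaves the other end of the step. Where does the product side lie against the starting molecules at each level? I begin again with the level of the geometry, which has a -45.5 kcal/mol reaction energy in electronic energy between the separate, relaxed molecules of the two sides at B3LYP-D3(BJ)/def2-SVP in the gas phase. Beside it I set a -40.6 kcal/mol reaction energy in electronic energy between the separate, relaxed molecules of the two sides at B3LYP/6-31G(d)//B3LYP-D3(BJ)/def2-SVP in the gas phase. Then I note a -38.6 kcal/mol reaction energy in electronic energy between the separate, relaxed molecules of the two sides at B3LYP-D3(BJ)/def2-TZVP//B3LYP-D3(BJ)/def2-SVP in the gas phase. The next entry is a -46.8 kcal/mol reaction energy in electronic energy between the separate, relaxed molecules of the two sides at M06-2X/6-311+G(d,p)//B3LYP-D3(BJ)/def2-SVP in the gas phase. My list closes with a -45.2 kcal/mol reaction energy in electronic energy between the separate, relaxed molecules of the two sides at M06-2X/def2-TZVP//B3LYP-D3(BJ)/def2-SVP in the gas phase.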